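`CO/[CH:7]=[CH:3]/[CH2:4][B:1](Cl)Cl>>CO[C@@H:7]([CH:3]=[CH2:4])[B:1](Cl)Cl`

`C[Si](C)(C)/[CH:7]=[CH:3]/[CH2:4][B:1](Cl)Cl>>C[Si](C)(C)[C@H:7]([CH:3]=[CH2:4])[B:1](Cl)Cl`

The two reactions shown share their class: either one, taken from left to right as drawn, is a 1,3-borotropic shift of an allylboron compound.

Both reactions have one molecule on each side, the two being isomers, and in both the same three-carbon chain, C4, C3 and C7, carries boron atom B1 with its two chlorines. On the left-hand side of each reaction, B1 is attached to the methylene carbon C4 at one end of the chain, and the double bond lies between C3 and C7. On the right-hand side, B1 is attached to C7, and the chain ends in a vinyl unit with C4 as its terminal methylene carbon. The B1-C7 bond is new on the right-hand side, and the B1-C4 bond is gone. C4-C3 rises to a double bond, and C3-C7 drops to a single bond. The one group that is changed sits on C7: a methoxy group, joined through oxygen, in the methoxy member, and a trimethylsilyl group, joined through silicon, in the trimethylsilyl member. On the left-hand side, this group is on an atom whose bonds change, at the far end of the chain from B1. On the right-hand side, it shares C7 with B1.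

Gas phase and electronic energy are common to the four reaction energies; either member's reaction energy is a difference between the reactant and the product, each at its lowest located minimum: right-hand side less left-hand side; structures are not part of the comparison: reactants and products are those optimised at B3LYP-D3(BJ)/def2-SVP for both levels; reaction energies are ranked with their signs, the more negative being the lower, and not ranked at 1.0 kcal/mol or less apart. At B3LYP/def2-SVP the methoxy member shows a reaction energy of 9.8 kcal/mol, the trimethylsilyl member one of -1.5 kcal/mol; the difference comes to 11.3 kcal/mol, and the lower value belongs to the trimethylsilyl member. At B3LYP-D3(BJ)/def2-SVP the reaction energy of the methoxy member is 9.0 kcal/mol and that of the trimethylsilyl member -5.6 kcal/mol; the difference comes to 14.6 kcal/mol, and the lower value belongs to the trimethylsilyl member. Subtracting the methoxy member's reaction energy from the trimethylsilyl member's gives the energy of a formal exchange: the trimethylsilyl member's reaction forwards, the methoxy member's backwards. As the level changes, the methoxy member's reaction energy shifts by -0.8 kcal/mol, the trimethylsilyl member's by -4.1 kcal/mol; the difference between the two changes by 3.3 kcal/mol, from -11.3 kcal/mol to -14.6 kcal/mol. Within the class (89 counted pairs from 90 reactions), the median shift of a reaction energy is 2.2 kcal/mol in size, the median change of a difference 1.5 kcal/mol; eight in ten differences change by 2.3 kcal/mol or less; a lower member can be named at B3LYP/def2-SVP in 69 pairs: at B3LYP-D3(BJ)/def2-SVP the same member is lower in 67, the other in none, and the call is too close in 2; this pair was itself counted. On a further pair from this class, no correction is applied: the difference at B3LYP/def2-SVP is taken over at B3LYP-D3(BJ)/def2-SVP, and eight times out of ten that misses by 2.3 kcal/mol or less; the ranking is kept in 67 of 69 ranked pairs; one reaction energy alone shifts by 2.2 kcal/mol in the median, more than the 1.5 kcal/mol of a difference but short of double; the 2.3 kcal/mol reflects how the differences scatter, not how accurate either level is. For this pair the rule is off by 3.3 kcal/mol, a miss outside the 2.3 kcal/mol that covers eight pairs in ten; at B3LYP/def2-SVP as at B3LYP-D3(BJ)/def2-SVP, the lower reaction energy belongs to the trimethylsilyl member.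

How often such an estimate holds was counted on some computed cases of the class; for further cases it may hold less often.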